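`C[C:9](C)=[S+:8][O-:1].C[Si](C)(C)C[C:6]#[CH:3]`

Question: which bonds are new and which are gone in this step, and what sits at the atoms that carry them?

The ring of atoms in which the bonds change is O1, S8, C9, C3, C6, in the reaction as drawn: `C[C:9](C)=[S+:8][O-:1].C[Si](C)(C)C[C:6]#[CH:3]>>C[Si](C)(C)C[C:6]1=[CH:3][C:9](C)(C)[S:8][O:1]1`.

As drawn, from left to right, this step is a 1,3-dipolar cycloaddition of a sulfine (a thiocarbonyl oxide) to an alkyne.

On the left stands the sulfine `C[C:9](C)=[S+:8][O-:1]`. Its C9 carries two methyl groups and is double-bonded to S8. S8 bears a formal positive charge, and O1, singly bonded to S8, bears a formal negative charge. Beside it stands the terminal alkyne `[CH:3]#[C:6]C[Si](C)(C)C`, with a triple bond between C3 and C6. C3 carries a hydrogen. C6 carries a methylene group, and that methylene group is joined to the silicon of a trimethylsilyl group.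

On the right stands one molecule, `C[C:9]1(C)[CH:3]=[C:6](C[Si](C)(C)C)[O:1][S:8]1`, with a ring of five atoms and no formal charge on any atom. C9-C3 forms, joining the sulfine carbon with its two methyl groups to the alkyne carbon that bears the hydrogen. O1-C6 forms, joining the sulfine oxygen to the alkyne carbon that bears the methylene group. C9-S8 drops to a single bond. C3-C6 drops to a double bond. No drawn bond is gone. The two methyl groups of C9 and the hydrogen of C3 stand on neighbouring ring atoms in the product.

The class is one in which two molecules become one; the level is B3LYP-D3(BJ)/def2-SVP in the gas phase, for geometries and harmonic frequencies too; both reaction energies are taken between the separate, relaxed molecules of the two sides, the reactant side's energy being taken off the product side's. The correction of this step is +4.3 kcal/mol: its reaction energy is -60.7 kcal/mol in electronic energy and -56.4 kcal/mol with zero-point energy. The correction is a change in zero-point energy, the energy that every vibration keeps even at absolute zero: two molecules end as one, so free motion has turned into further vibrations, and the product side holds more zero-point energy. For the 22,029 computed steps of whatever class in which two molecules become one, the largest with 28 non-hydrogen atoms, the correction has a median of +4.5 kcal/mol, and four in five lie between +3.4 kcal/mol and +5.6 kcal/mol; without a class to go by, the estimate is the electronic reaction energy plus 4.5 kcal/mol, give or take 1.1 kcal/mol. That margin comes from the classes counted, most of them cycloadditions, and holds less often outside them. For the 679 steps counted in this class alone the correction has a median of +4.3 kcal/mol and spans +3.8 kcal/mol to +4.8 kcal/mol in four cases of five; this step lies inside that range. For a further step of the class: add 4.3 kcal/mol to its electronic reaction energy to obtain the one with zero-point energy; margin 0.5 kcal/mol, as far as that range reaches from the median; both margins are on the correction between the two kinds of energy, neither on the level's own error. For this step the coarser estimate is -56.2 kcal/mol, the computed value -56.4 kcal/mol: 0.2 kcal/mol away, inside the coarser rule's margin of 1.1 kcal/mol. The class's rule on this step: -60.7 kcal/mol plus 4.3 kcal/mol gives -56.4 kcal/mol, which is the computed value to the tenth; here the class's rule comes nearer. Oxidised sulfur needs a larger basis than def2-SVP. B3LYP-D3(BJ)/def2-SVP puts this step's electronic reaction energy too low: on the same geometries ωB97M-V/def2-TZVP gives -49.2 kcal/mol.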